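What is "the barrier" of the step `C=C[N:5]=[N+:3]=[N-:1].CC(C)(C)O[C:8](C)=[CH2:4]>>C=C[N:5]1[N:3]=[N:1][CH2:4][C@:8]1(C)OC(C)(C)C`, and from what is that number counted?

The bonds to be made are N5-C8 and N1-C4. As drawn, no bond breaks. N5-N3 drops to a single bond, and C8-C4 drops to a single bond. As drawn, from left to right, this step is a 1,3-dipolar cycloaddition of an azide to an alkene. In the azide, N3 stands between N5 and N1 and carries the formal positive charge, N1 carries the formal negative charge, and N5 bears the vinyl group. In the alkene, C4 is the methylene end, and C8 bears a methyl group and a tert-butoxy group. The drawn product has lost both formal charges, and N5, N3, N1, C4 and C8 make up its five-membered ring.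

One saddle point separates the two ends of this step. How high is it? From which starting point is that height counted? How far does the number move with the level of theory, and how far with the medium?

A number needs a convention, so that comes next: the level is ωB97M-V/def2-TZVP//B3LYP-D3(BJ)/def2-SVP in the gas phase, the energies are given in electronic energy and a barrier is counted from the separated molecules, unless something else is named. The saddle point of the step carries a 19.5 kcal/mol barrier in electronic energy above the separated molecules at ωB97M-V/def2-TZVP//B3LYP-D3(BJ)/def2-SVP in the gas phase.

The two partners also form a complex, and this minimum at the reactant end of the path is a second starting point. The same saddle point carries a 23.8 kcal/mol barrier in electronic energy above the complex of the two partners at ωB97M-V/def2-TZVP//B3LYP-D3(BJ)/def2-SVP in the gas phase. How far apart do the two zeros lie on the geometry's own level? Counted from the complex of the two partners the barrier in electronic energy at B3LYP-D3(BJ)/def2-SVP in the gas phase is 5.9 kcal/mol higher than counted from the separated molecules. The depth of the complex is no sharp number here: in a double-zeta basis close partners borrow each other's basis functions, and that lowers both the complex and the transition state by a few kcal/mol against the separated molecules.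

Now the geometries stay as they are and the energies alone are recomputed. On the geometries optimised at B3LYP-D3(BJ)/def2-SVP, the saddle point's and those of the minima on both sides, the barrier in electronic energy above the separated molecules in the gas phase comes to 12.0 kcal/mol at B3LYP-D3(BJ)/def2-SVP, 18.3 kcal/mol at M06-2X/6-311+G(d,p), 17.8 kcal/mol at ωB97X-D/6-311+G(d,p), 16.6 kcal/mol at ωB97X-D/def2-SVP and 19.5 kcal/mol at ωB97M-V/def2-TZVP. How large is each shift against the starting value of that series? Set against B3LYP-D3(BJ)/def2-SVP, M06-2X/6-311+G(d,p)//B3LYP-D3(BJ)/def2-SVP raises the barrier, counted from the separated molecules, by 6.3 kcal/mol; both barriers are in electronic energy in the gas phase. Next in the series, set against B3LYP-D3(BJ)/def2-SVP, ωB97X-D/6-311+G(d,p)//B3LYP-D3(BJ)/def2-SVP raises the barrier, counted from the separated molecules, by 5.8 kcal/mol; both barriers are in electronic energy in the gas phase. The double-zeta entry comes last: set against B3LYP-D3(BJ)/def2-SVP, ωB97X-D/def2-SVP//B3LYP-D3(BJ)/def2-SVP raises the barrier, counted from the separated molecules, by 4.6 kcal/mol; both barriers are in electronic energy in the gas phase.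

What remains is the medium, with two solvents and two continuum models. At B3LYP-D3(BJ)/def2-SVP, in electronic energy, a conductor-like polarizable continuum model of acetonitrile in place of the gas phase moves the barrier, counted from the separated molecules, by 0.6 kcal/mol: the two values count as about the same. For the other solvent, at B3LYP-D3(BJ)/def2-SVP, in electronic energy, a conductor-like polarizable continuum model of toluene in place of the gas phase moves the barrier, counted from the separated molecules, by 0.4 kcal/mol: the two values count as about the same. The second model gives a further pair of values. At B3LYP-D3(BJ)/def2-SVP, in electronic energy, the SMD (solvation model based on density) continuum model of acetonitrile in place of the gas phase lowers the barrier, counted from the separated molecules, by 1.3 kcal/mol. Its partner in this pair is the next case: at B3LYP-D3(BJ)/def2-SVP, in electronic energy, the SMD (solvation model based on density) continuum model of toluene in place of the gas phase lowers the barrier, counted from the separated molecules, by 1.3 kcal/mol.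

Where does the step lead? The path ends with a reaction energy of -25.5 kcal/mol in electronic energy between the minima at the two ends of the path at ωB97M-V/def2-TZVP//B3LYP-D3(BJ)/def2-SVP in the gas phase. The calculation also finds a reaction energy of -21.1 kcal/mol in electronic energy between the minima at the two ends of the path at B3LYP-D3(BJ)/def2-SVP in the gas phase.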